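Student: Which bonds change in `CS[C:1]([O:5][CH2:3][CH:9]=[CH2:6])=[S:4]>>CS[C:1](=[O:5])[S:4][CH2:6][CH:9]=[CH2:3]`, and how do I read its barrier?

Tutor: S4-C6 has to be made and O5-C3 has to be broken. As drawn, from left to right, this step is a concerted [3,3] rearrangement of an O-allylic thiono compound to the S-allylic thiolo compound. Start from the reactant and take it patiently, atom by atom. C1 has three neighbours: S4 by a double bond, O5 by a single bond, and the sulfur of a methylsulfanyl group. O5 holds the allyl chain at its methylene end, C3. Next along that chain, C9 bears one hydrogen and is joined by a double bond to C6, a terminal methylene. S4 is a terminal atom. The double bonds shift as well: C1-O5 rises to a double bond, S4-C1 drops to a single bond, C3-C9 rises to a double bond, and C9-C6 drops to a single bond. In the product, C1 is a carbonyl carbon with O5 as its oxygen, S4 carries the allyl chain through C6, and C3 is the new terminal methylene. The two barriers are taken from the reactant at its lowest located minimum; one level serves throughout, B3LYP-D3(BJ)/def2-SVP, for geometries and harmonic frequencies too; free energies are for an ideal gas at 1 atm, 298.15 K; in this class one molecule passes through the saddle point. The path computed for this step runs through the boat saddle point. A Gibbs free energy of activation adds to the electronic barrier the changes in zero-point energy, thermal enthalpy and, times minus the temperature, entropy. This step's barrier: 26.1 kcal/mol in electronic energy, 25.1 kcal/mol in free energy; the correction is -1.0 kcal/mol. The class is counted over 236 steps: their median correction is -0.9 kcal/mol, and four in five of them fall between -1.6 kcal/mol and -0.1 kcal/mol; the step told here lies inside that range. With 0.9 kcal/mol taken off, the electronic barrier met the barrier in free energy within 0.8 kcal/mol in at least four of five counted steps; the same serves for a further step of the class. For this step the median correction gives 25.2 kcal/mol, the computed barrier 25.1 kcal/mol: a gap of 0.1 kcal/mol, inside the margin.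

How often such an estimate holds was counted on some computed cases of the class; for further cases it may hold less often.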